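In `O=[C:8]=[CH2:4].O=[C:1]=[CH2:9]>>O=[C:8]1[CH2:4][C:1](=O)[CH2:9]1` the bonds to make are C4-C1 and C8-C9, and C4-C8 and C9-C1 each drops to a single bond. The step drawn here, read from left to right, is a [2+2] cycloaddition of two ketenes to a cyclobutane-1,3-dione. Each reactant is ketene, `C=C=O`: a methylene carbon double-bonded to a central carbon that is double-bonded to oxygen. In `O=[C:8]=[CH2:4]` C4 is the methylene end and C8 the central carbon; in `O=[C:1]=[CH2:9]` C9 is the methylene end and C1 the central carbon. Neither molecule carries a substituent. Each new bond runs from the methylene end of one ketene to the central carbon of the other ketene. The product `O=[C:8]1[CH2:4][C:1](=O)[CH2:9]1` has a new four-membered carbon ring in which C8 and C1 each bear a carbonyl oxygen and C4 and C9 each bear two hydrogens. Gas phase, electronic energies, barriers from the separated molecules; the geometries come from B3LYP-D3(BJ)/def2-SVP. From M06-2X/def2-TZVP to ωB97M-V/def2-TZVP this step's barrier goes from 23.4 kcal/mol to 22.9 kcal/mol: by -0.5 kcal/mol. Of its class 51 steps are computed alike: for them that move has a median of -0.4 kcal/mol, and eight of ten lie between -1.4 kcal/mol and +0.1 kcal/mol: this step lies inside that span. The class's median move, -0.4 kcal/mol, is slight, and the allowance is what counts; the ωB97M-V/def2-TZVP barrier of a next step computed alike is estimated from its M06-2X/def2-TZVP barrier by adding the class's median, and 1.0 kcal/mol is the allowance: in eight of ten cases or more a counted step stayed within the allowance. If nothing is added, this step's barrier at M06-2X/def2-TZVP is 0.5 kcal/mol off the one at ωB97M-V/def2-TZVP; counting the median in, the sum is 23.0 kcal/mol, the distance 0.1 kcal/mol: within the allowance. The 51 steps counted include this step.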